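The forecaster pictured a ring of six reacting atoms in which everything would shift in one motion. The two reactants are `[O:2]=[CH2:7]` and `[H]/N=[CH:8]\[C:6](CC)=[CH2:5]`, and the products are `[H]/N=[CH:8]\[O:2][CH3:7]` and `CC[C:6]#[CH:5]`. The changes can be read off the drawn structures. C7-H5 forms and C8-O2 forms. C5-H5 breaks and C6-C8 breaks. The reacting atoms H5, C5, C6, C8, O2 and C7 form a ring of six atoms at the transition state.

The forecaster reasoned that the electronic cost of this ring would be unusually high. It reasoned that a vinylic bond from carbon to hydrogen would have to be given up where an allylic one would be cheaper. It thought that a sigma bond joining two trigonal carbons would be costly to cleave, and that the conjugation of the imine with the alkene would be destroyed. The forecaster judged the return to be a strong carbon-oxygen bond next to nitrogen and an alkyne, and it judged the alkyne to be energetically poor. The transition state was therefore expected to come late and to look like the products. The forecaster assumed that the ethyl group on C6 would have no strong directing effect. In the forecaster's view the imine nitrogen would stabilise positive character building at C8, and formaldehyde was expected to be the easiest carbonyl partner. The forecaster concluded that the barrier should be tall. With a late transition state the new bond from carbon to hydrogen was expected to be close to its final length, and the new carbon-oxygen bond was expected to have a good part of its shortening done.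

The geometry of the saddle point comes next: the calculation gives 1.57 Å for C7-H5 and 1.48 Å for C8-O2 and 1.21 Å for C5-H5 and 2.06 Å for C6-C8 at the transition state. Lengths alone do not tell what share of its change each bond has made, and for this a convention is needed: by bond order is meant the Wiberg bond order in the IAO basis, by charge the IAO charge, at B3LYP-D3(BJ)/def2-SVP on the data set's geometries. For the two forming bonds, the bond order of C7-H5 at the transition state, 0.30, is smaller than that of C8-O2, 0.81. For the two breaking bonds, the bond order of C5-H5 at the transition state, 0.64, is larger than that of C6-C8, 0.38. On the shares of change around the hydrogen: C7-H5 has made 31% of its change in bond order at the transition state, and C5-H5 has made 32% of its change in bond order. On the two bonds at C8: C8-O2 has made 75% of its change in bond order, and C6-C8 has made 63% of its change in bond order. Over the whole ring, the four forming and breaking bonds have made 51% of their change in bond order on average. The calculation also gives C6-C5 with a bond order of 2.19 and C7-O2 with a bond order of 1.26.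

The charges describe the same picture: the calculation gives C8 with a charge of 0.17 e and O2 with a charge of -0.26 e. For the hydrogen in transfer and the carbon that gives it up, it gives H5 with a charge of 0.12 e and C5 with a charge of -0.29 e.

The remaining question is how high the saddle point stands. For all energies, the level is B3LYP-D3/TZVP in the gas phase and the energies are given in electronic energy, unless something else is named; a barrier is counted from the separate reactants, each as the data set optimised it on its own. The RGD1 data set gives the energies, at B3LYP-D3/TZVP; ours, on the set's geometries, are the bond orders and charges, at B3LYP-D3(BJ)/def2-SVP; the set assigned the saddle point to this reaction with a trained classifier, and it reports no path followed from it at a DFT level. For the forward direction the calculation gives a barrier in electronic energy at B3LYP-D3/TZVP in the gas phase (above the separate reactants, each as the data set optimised it on its own) that comes to 79.5 kcal/mol. Between the two sides it gives an 18.8 kcal/mol reaction energy in electronic energy at B3LYP-D3/TZVP in the gas phase (between the molecules of the two sides, each as the data set optimised it on its own). For the back reaction it gives a reverse barrier in electronic energy at B3LYP-D3/TZVP in the gas phase (above the separate products, each as the data set optimised it on its own) that comes to 60.6 kcal/mol.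

The verdicts can now be taken item by item. On the height of the saddle point: the blind forecast of 47.0 kcal/mol for the barrier in electronic energy at B3LYP-D3/TZVP in the gas phase (above the separate reactants, each as the data set optimised it on its own) came out 32.5 kcal/mol too low. On its position between the two sides: the blind forecast that the transition state would be late does not hold: the saddle point is central. On the new bond to hydrogen: the blind forecast of 1.38 Å for C7-H5 at the transition state came out 0.19 Å too short. On the new bond to oxygen: the forecast of 1.95 Å for C8-O2 came out 0.47 Å too long.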